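The six-membered ring of `C[C@@H:2]1[O:5][C:4](=O)[CH2:8][CH:7]=[C:1]1Oc1ccccc1` carries a methyl group on C2 and a phenoxy group on the neighbouring ring carbon C1, and C1 is double-bonded to C7. C2 is also joined to the ring oxygen O5, O5 to the carbonyl carbon C4, and C4 to the methylene carbon C8, which closes the ring through C7. As drawn, the step reads `C[C@@H:2]1[O:5][C:4](=O)[CH2:8][CH:7]=[C:1]1Oc1ccccc1>>C/[CH:2]=[C:1](\Oc1ccccc1)[CH:7]=[CH2:8].O=[C:4]=[O:5]`. As drawn, from left to right, this step is a retro-hetero-Diels-Alder loss of carbon dioxide from a 3,6-dihydro-2-pyranone to a diene.

The drawing fixes the bond changes. C8-C4 and C2-O5 break. C8-C7, C1-C2 and O5-C4 each rise to a double bond, and C7-C1 drops to a single bond. Atoms C4 and O5 leave as part of carbon dioxide, and in the diene `[CH2:8]=[CH:7]/[C:1](=[CH:2]/C)Oc1ccccc1` the phenoxy group remains on C1 and the methyl group on C2.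

The saddle point and the minima on both sides were optimised at B3LYP-D3(BJ)/def2-SVP, and every other level discussed here is a single point on those geometries. How high is the barrier at the geometry's own level? What does each single point give for this same saddle point? And how far apart do the numbers lie?

What follows is electronic energy at B3LYP-D3(BJ)/def2-SVP in the gas phase wherever nothing else is named, with each barrier counted from the reactant at its lowest located minimum. On that basis, the step has a 35.8 kcal/mol barrier in electronic energy above the reactant at its lowest located minimum at B3LYP-D3(BJ)/def2-SVP in the gas phase. The first single point gives a 40.9 kcal/mol barrier in electronic energy above the reactant at its lowest located minimum at PBE0-D3(BJ)/def2-SVP//B3LYP-D3(BJ)/def2-SVP in the gas phase. The next one yields a 43.6 kcal/mol barrier in electronic energy above the reactant at its lowest located minimum at ωB97X-D/def2-SVP//B3LYP-D3(BJ)/def2-SVP in the gas phase. Its counterpart with the other basis set yields a 41.5 kcal/mol barrier in electronic energy above the reactant at its lowest located minimum at ωB97X-D/def2-TZVP//B3LYP-D3(BJ)/def2-SVP in the gas phase. The remaining single point gives a 42.7 kcal/mol barrier in electronic energy above the reactant at its lowest located minimum at ωB97M-V/def2-TZVP//B3LYP-D3(BJ)/def2-SVP in the gas phase.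

Now the two sides of the step as separate molecules, the diene and carbon dioxide set against the reactant. The geometry's own level gives a reaction energy in electronic energy between the separate, relaxed molecules of the two sides at B3LYP-D3(BJ)/def2-SVP in the gas phase that comes to 1.7 kcal/mol. Beside it stands a reaction energy in electronic energy between the separate, relaxed molecules of the two sides at PBE0-D3(BJ)/def2-SVP//B3LYP-D3(BJ)/def2-SVP in the gas phase that comes to 8.5 kcal/mol. The next entry is a reaction energy in electronic energy between the separate, relaxed molecules of the two sides at ωB97X-D/def2-SVP//B3LYP-D3(BJ)/def2-SVP in the gas phase that comes to 5.7 kcal/mol. With the other basis set, the calculation gives a reaction energy in electronic energy between the separate, relaxed molecules of the two sides at ωB97X-D/def2-TZVP//B3LYP-D3(BJ)/def2-SVP in the gas phase that comes to -0.1 kcal/mol. The series closes with a reaction energy in electronic energy between the separate, relaxed molecules of the two sides at ωB97M-V/def2-TZVP//B3LYP-D3(BJ)/def2-SVP in the gas phase that comes to 2.3 kcal/mol.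

What these numbers cover is this one saddle point on this one set of geometries. Set against the geometry's own level, the barriers can be read as shifts, taken in the same order. In electronic energy in the gas phase, the change from B3LYP-D3(BJ)/def2-SVP to PBE0-D3(BJ)/def2-SVP//B3LYP-D3(BJ)/def2-SVP raises the barrier, counted from the reactant at its lowest located minimum, by 5.1 kcal/mol. For the next single point, in electronic energy in the gas phase, the change from B3LYP-D3(BJ)/def2-SVP to ωB97X-D/def2-SVP//B3LYP-D3(BJ)/def2-SVP raises the barrier, counted from the reactant at its lowest located minimum, by 7.7 kcal/mol. With the other basis set, in electronic energy in the gas phase, the change from B3LYP-D3(BJ)/def2-SVP to ωB97X-D/def2-TZVP//B3LYP-D3(BJ)/def2-SVP raises the barrier, counted from the reactant at its lowest located minimum, by 5.7 kcal/mol. Finally, in electronic energy in the gas phase, the change from B3LYP-D3(BJ)/def2-SVP to ωB97M-V/def2-TZVP//B3LYP-D3(BJ)/def2-SVP raises the barrier, counted from the reactant at its lowest located minimum, by 6.9 kcal/mol.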